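How high is the barrier of this step? Start with the drawing, and read the metal before anything else. Here is the cobalt complex, a hydride that also holds an alkene:

`[CoH:3]<-1(<-[C-]#[O+])(<-[P:2](c2ccccc2)(c2ccccc2)c2ccccc2)(<-[CH:5](=[CH2:4]1)C[C@H](C(OC)=O)CCC)<-[C-]#[O+]>>[Co:3]([CH2:4][CH2:5]C[C@H](C(OC)=O)CCC)(<-[P:2](c1ccccc1)(c1ccccc1)c1ccccc1)(<-[C-]#[O+])<-[C-]#[O+]`

What sits on the metal? In the starting complex Co3 carries triphenylphosphine and two carbon monoxide ligands. Co3 also carries the hydrogen H3 and the alkene C4-C5, and the side chain on C5 ends in a methyl ester and a propyl group. What, then, does the step do? What happens here is a hydride shift from cobalt to the inner carbon of a bound alkene. Which bonds take part? C5-H3 forms while Co3-H3 and Co3-C5 turn into an agostic contact. In the end drawing, Co3 carries an alkyl group through C4, and the former H3 sits on C5. The drawing leaves it out, but at the end H3 and C5 are still held by Co3, an agostic contact. What was actually studied? This is one step of the cycle, from a complex taken as already formed. One arrangement of the ligands was computed. No other reactive group of the molecule was tested. A neural network potential named OrbMol v2 provided energies and geometries; OrbMol v2 approximates ωB97M-V/def2-TZVPD, and a small network taught at this level on similar steps corrected energies and geometries alike. All three points were treated as singlets.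

The forecaster had the drawing, the kind of step, the method and a note on the starting form, and no number. The forecaster began with a crowded metal centre, and it placed H3 on the axis opposite the phosphine, with the alkene lying among the carbonyl ligands and turned across the path the hydrogen had to take. It reasoned that the alkene had to twist into one plane with Co3-H3 before H3 could reach C5, and it judged that this twist cost energy because it weakened the flow of electrons from the metal back into the alkene. It expected the phosphine to offset part of that cost by enriching the metal in electrons and making H3 more hydridic, although it also reasoned that the phosphine loosened Co3-H3 from across the axis. The forecaster held that the migration itself was easy on cobalt, because the small hydrogen could shift while keeping contact with the metal. It took the product for an unsaturated alkyl, probably eased by a weak agostic contact, and judged the step near thermoneutral or mildly uphill. It counted the branch on C5 and the bulky phosphine as minor penalties, treated the distant ester as a spectator, and settled on a modest barrier that included the rotation. It pictured the saddle point as early to central, with Co3-H3 stretched only a little beyond a normal hydride and C5-H3 still long, because the metal still held the hydrogen.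

Now turn to the result. What is the barrier? Gas-phase electronic energy is meant, measured from the first minimum. The step has an activation barrier of 7.1 kcal/mol. The barrier rests on a single initial conformer. The end lies at 0.2 kcal/mol against the start, which counts as level. Zero-point energy is missing from the electronic energies, while a hydrogen moves in this step.

Follow the hydrogen next. What does it do? Co3-H3 passes from 1.46 Å through 1.49 Å in the transition state to 1.74 Å, and at the transition state C5-H3 is 1.61 Å, in the second minimum 1.17 Å. What of the carbon that receives it? Co3-C5 is 2.11 Å in the first minimum, 2.11 Å in the transition structure and 2.24 Å in the second minimum. Now look at the alkene itself, which becomes the alkyl chain. At the saddle point C5-C4 measures 1.41 Å; it is 1.39 Å in the first minimum and 1.50 Å in the second minimum, and Co3-C4 goes from 2.05 Å in the transition state to 1.96 Å in the second minimum. Does it line up with the moving hydrogen? The alkene starts turned across the bond from Co3 to H3 and has not fully lined up at the transition state. Then take the angles around that hydrogen. At the saddle point the angle C4-Co3-H3 comes to 85°, and at the transition state the angle Co3-H3-C5 comes to 86°. And the phosphine on the metal? On Co3, P2 starts opposite H3, and at the end it stands beside H3.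

How did the forecast fare? The forecast of 11.0 kcal/mol for the barrier lay 3.9 kcal/mol too high. For C5-H3 in the transition structure the forecast stood at 1.72 Å, 0.11 Å too long, and for Co3-H3 at the saddle the forecast came to 1.54 Å, 0.05 Å too long. The calculation did not choose which carbon ends on cobalt; the drawing set it.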